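The forecaster thought at once of a dipolar cycloaddition closing in a single step. I keep that thought aside and look at the drawings myself.

Partner A is `N#C[C:1]#[N+:5][O-:9]`, which bears C1, N5 and O9, and partner B is `O=[N+]([O-])/[CH:7]=[CH:8]/C(F)(F)F`, which bears C7 and C8. The whole change reads `N#C[C:1]#[N+:5][O-:9].O=[N+]([O-])/[CH:7]=[CH:8]/C(F)(F)F>>N#C[C:1]1=[N:5][O:9][C@@H:7]([N+](=O)[O-])[C@@H:8]1C(F)(F)F`. Partner A is a linear chain with a cyano group on C1, a positive formal charge on N5 and a negative one on O9. Partner B is an alkene with the nitro group on C7 and the trifluoromethyl group on C8. Two bonds must form. C1-C8 forms. O9-C7 forms. The product `N#C[C:1]1=[N:5][O:9][C@@H:7]([N+](=O)[O-])[C@@H:8]1C(F)(F)F` then holds a ring of five atoms, with the cyano group still on C1.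

Now the forecast. The forecaster reasoned that both partners are drained of electrons by their groups. It reasoned that neither would act as a clear donor, so the orbital match should be poor. From that it expected a barrier somewhat above that of a plain alkene with the same kind of dipole.

On the geometry, the forecaster argued that the nitro group polarizes C8 toward taking a nucleophile. It thought C1 to be the more reactive end of the dipole. So the carbon-carbon contact was expected to be the tighter one at the saddle point, and the oxygen-carbon contact was expected to be the wider one. The forecaster pictured both new bonds as still long and the alkene as only partly pyramidalized. It concluded that the transition state should be central.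

That is all the forecaster had. I go on to the computed saddle point.

I take geometry as my starting question. The reacting atoms form a ring of five atoms, and the optimised structure has C1-C8 measuring 2.18 Å at the transition state. The forecast of 2.10 Å for C1-C8 is 0.08 Å shorter than the calculated value and counts as a hit. At the other end of the ring I find O9-C7 measuring 2.27 Å. For this oxygen-carbon distance, the forecast of 2.45 Å for O9-C7 is 0.18 Å longer than the calculated value. As reference points, the finished ring shows C1-C8 measuring 1.52 Å at the product end of the path and O9-C7 measuring 1.42 Å.

Is it a true saddle point? The vibrational analysis shows a single imaginary frequency of 403i cm-1. In that motion, of the stretching of the two forming bonds in the imaginary mode, C1-C8 makes up 66%.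

Next I want the orbitals. What are the two gaps? Here the gap from the HOMO of partner B to the LUMO of partner A at B3LYP-D3(BJ)/def2-SVP, 6.4 eV, is larger than the gap from the HOMO of partner A to the LUMO of partner B at B3LYP-D3(BJ)/def2-SVP, 5.1 eV. How much charge crosses between the partners? One convention is needed before I answer: bond orders are Wiberg bond orders in the IAO basis and charges are IAO charges, at B3LYP-D3(BJ)/def2-SVP. With that settled, partner A has given up 0.03 e of charge at the transition state.

Now the energy. I fix the convention: what follows is electronic energy with zero-point energy at ωB97M-V/def2-TZVP on geometries from B3LYP-D3(BJ)/def2-SVP in the gas phase wherever nothing else is named, with each barrier counted from the complex of the two partners. What does the ring closure release? The path ends with a reaction energy of -43.4 kcal/mol in electronic energy with zero-point energy between the minima at the two ends of the path at ωB97M-V/def2-TZVP//B3LYP-D3(BJ)/def2-SVP in the gas phase. How high is the climb? Other functionals on the same structures give me a range to look at, starting with a 14.2 kcal/mol barrier in electronic energy with zero-point energy above the complex of the two partners at B3LYP-D3(BJ)/def2-SVP in the gas phase. A second one yields a 16.6 kcal/mol barrier in electronic energy with zero-point energy above the complex of the two partners at ωB97X-D/def2-SVP//B3LYP-D3(BJ)/def2-SVP in the gas phase. The reference value is a 15.9 kcal/mol barrier in electronic energy with zero-point energy above the complex of the two partners at ωB97M-V/def2-TZVP//B3LYP-D3(BJ)/def2-SVP in the gas phase. The blind forecast of 13.0 kcal/mol for the barrier in electronic energy with zero-point energy above the complex of the two partners at ωB97M-V/def2-TZVP//B3LYP-D3(BJ)/def2-SVP in the gas phase lies 2.9 kcal/mol under the calculated value.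

What remains is the place of the saddle point on the path. I go bond by bond. For the carbon-carbon bond, C1-C8 stands at 32% of its change in bond order at the transition state. For the oxygen-carbon bond, O9-C7 stands at 23% of its change in bond order. The alkene itself keeps a C8-C7 bond order of 1.57. The bond-order analysis also returns a synchronicity of 0.84 at the transition state, and along the path the bonds change in one stage. As a single figure, on average the two forming bonds stand at 27% of their change in bond order at the transition state. On the position of the saddle point, the blind forecast that the transition state would be central does not hold: the transition state is early.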